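The propanoyl member is `CCC(=O)[C:2]([CH2:7][O:6][C:1](OC)=[CH2:3])=[CH2:4]>>CCC(=O)[C:2](=[CH2:7])[CH2:4][CH2:3][C:1](OC)=[O:6]`, and the dimethylcarbamoyl member is `CO[C:1](=[CH2:3])[O:6][CH2:7][C:2](C(=O)N(C)C)=[CH2:4]>>CO[C:1]([CH2:3][CH2:4][C:2](C(=O)N(C)C)=[CH2:7])=[O:6]`.

One class holds both reactions shown: taken from left to right as drawn, either one is a Claisen-type [3,3]-sigmatropic rearrangement of an allyl vinyl or allyl aryl ether, sulfide or amine.

The single change between the two structures is the group on C2: a propanoyl group in the propanoyl member, a dimethylcarbamoyl group in the dimethylcarbamoyl member. On the left-hand side of each reaction stands an open-chain ether. Its C1 bears a methoxy group, a double bond to the methylene carbon C3 and the oxygen O6; O6 is joined to the methylene carbon C7, C7 to C2, and C2 carries a double bond to the methylene carbon C4. On the right-hand side stands a methyl ester whose carbonyl group consists of C1 and O6. There C1 is bonded to C3, C3 to C4 and C4 to C2, and C2 carries a double bond to the methylene carbon C7. In both reactions the C3-C4 bond forms and the O6-C7 bond breaks. C1-O6 and C7-C2 each rise to a double bond, while C3-C1 and C2-C4 each drop to a single bond. On both sides the carbonyl carbon of the group is bonded directly to C2, an atom whose bonds change. C2 takes part in neither C3-C4 nor O6-C7; its neighbours C4 and C7 do.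

A reaction energy is, for both members, the difference between the reactant and the product, each at its lowest located minimum, left-hand side subtracted from right-hand side; the level B3LYP-D3(BJ)/def2-SVP and electronic energy are common to the four reaction energies; lower means more negative or less positive, and a lower member is named only where the two differ by more than 1.0 kcal/mol; the four numbers rest on the structures optimised in the gas phase.

In the gas phase the propanoyl member shows a reaction energy of -36.7 kcal/mol, the dimethylcarbamoyl member one of -38.2 kcal/mol: the dimethylcarbamoyl member is lower in reaction energy by 1.5 kcal/mol.

For the reaction energy in a conductor-like polarizable continuum model of acetonitrile the calculation returns -37.1 kcal/mol for the propanoyl member and -37.9 kcal/mol for the dimethylcarbamoyl member; with a difference of 0.8 kcal/mol no lower member is named.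

The dimethylcarbamoyl member's reaction energy less the propanoyl member's equals the energy of an exchange on paper, in which the dimethylcarbamoyl member's reaction runs forwards and the propanoyl member's backwards.

The propanoyl member's reaction energy shifts by -0.4 kcal/mol between the gas phase and the conductor-like model of acetonitrile; the dimethylcarbamoyl member's shifts by +0.3 kcal/mol; the difference was -1.5 kcal/mol and becomes -0.8 kcal/mol: a change of 0.7 kcal/mol.

In this class, where 1,477 pairs of 1,515 reactions are counted, the median sizes are 1.1 kcal/mol for the shift of a reaction energy and 0.5 kcal/mol for the change of a difference; in eight pairs out of ten the change stays at 1.1 kcal/mol or less; for the 1,083 pairs that can be ranked in the gas phase, the ranking in the conductor-like model of acetonitrile is the same in 952, reversed in none and too close to call in 131; that count includes this pair.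

In the case of one more pair from this class, the difference in the conductor-like model of acetonitrile can be put equal to the one in the gas phase, a rule that is off by 1.1 kcal/mol or less eight times out of ten; the ranking is kept in 952 of 1,083 ranked pairs; one reaction energy alone shifts by 1.1 kcal/mol in the median, at least double the 0.5 kcal/mol of a difference; agreement between the two settings is counted; the accuracy of the continuum model is a separate matter.

This pair's own difference changes by 0.7 kcal/mol between the two settings, within the rule's 1.1 kcal/mol; the dimethylcarbamoyl member lies lower in the gas phase, while in the conductor-like model of acetonitrile no lower member can be named.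

How often such an estimate holds was counted on some computed cases of the class; for further cases it may hold less often.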